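The molecule `c1ccc([C:9]#[N+:4][S-:8])cc1` carries a phenyl ring on C9, and C9 is triply bonded to N4. N4 bears a formal positive charge and holds S8, a bare terminal sulfur with a formal negative charge. The partner `CC[C:1](C)=[CH2:6]` has a double bond between C1 and C6. C1 carries a methyl group and an ethyl group, and C6 is a methylene end with two hydrogens and no other substituent. C9 and S8 can each bond to one carbon of that double bond, and two pairings are possible.

In the substituted carbon at carbon path, drawn as `c1ccc([C:9]#[N+:4][S-:8])cc1.CC[C:1](C)=[CH2:6]>>CC[C@:1]1(C)[C:9](c2ccccc2)=[N:4][S:8][CH2:6]1`, C9-C1 and S8-C6 form. In the substituted carbon at sulfur path, drawn as `c1ccc([C:9]#[N+:4][S-:8])cc1.CC[C:1](C)=[CH2:6]>>CC[C@@:1]1(C)[S:8][N:4]=[C:9](c2ccccc2)[CH2:6]1`, C9-C6 and S8-C1 form. Each path is one reaction step. Each product is a five-membered ring of sulfur, nitrogen and three carbons, and in both C1-C6 drops to a single bond and C9-N4 drops to a double bond. In `CC[C@@:1]1(C)[CH2:6][S:8][N:4]=[C:9]1c1ccccc1` the carbon C1 is bonded to the phenyl-bearing C9. In `CC[C@:1]1(C)[CH2:6][C:9](c2ccccc2)=[N:4][S:8]1` C1 is bonded to S8, and C6 is bonded to C9.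

From these structures the forecaster reasoned that C1 would run into the phenyl ring on bonding to C9. It reasoned that the unsubstituted S8 would take on C1 with ease. The forecaster argued that the occupied orbital of the double bond would have its larger lobe on C6. It argued that the empty orbital of the other molecule would have its larger lobe on C9. Positive character should gather on C1, and it should suit a bond to S8. The forecaster expected that the substituted carbon at sulfur path would have the lower barrier. It judged that the two effects would reinforce each other, and it expected a definite gap between the barriers.

Here the level is ωB97M-V/def2-TZVP//B3LYP-D3(BJ)/def2-SVP in the gas phase, energies are told in electronic energy and a barrier is measured from the separated molecules, save where something else is named. As to the two barriers, the blind forecast that the substituted carbon at sulfur path would have the lower barrier holds: the barrier in electronic energy above the separated molecules at ωB97M-V/def2-TZVP//B3LYP-D3(BJ)/def2-SVP in the gas phase on the substituted carbon at carbon path, 13.4 kcal/mol, is higher than that on the substituted carbon at sulfur path, 11.2 kcal/mol. The blind forecast of 3.5 kcal/mol for the gap by which the substituted carbon at sulfur path would lie below the other, both barriers taken in electronic energy above the separated molecules at ωB97M-V/def2-TZVP//B3LYP-D3(BJ)/def2-SVP in the gas phase, came out 1.3 kcal/mol too large, which counts as a hit.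

Next come the saddle points themselves. One saddle point has C9-C1 at 2.29 Å and S8-C6 at 2.60 Å at the transition state of the substituted carbon at carbon path. Bond orders are Wiberg bond orders in the IAO basis, at B3LYP-D3(BJ)/def2-SVP. At this geometry, the two forming bonds have made 31% of their change in bond order on average at the transition state of the substituted carbon at carbon path. S8-C6 and C9-C1 are about equally far along at the transition state of the substituted carbon at carbon path. The rival saddle point has C9-C6 at 2.23 Å and S8-C1 at 2.86 Å at the transition state of the substituted carbon at sulfur path. There, the two forming bonds have made 26% of their change in bond order on average.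

With both saddle points in view, the common zero allows a direct comparison: the barrier in electronic energy above the separated molecules at ωB97M-V/def2-TZVP//B3LYP-D3(BJ)/def2-SVP in the gas phase of the substituted carbon at sulfur path lies 2.2 kcal/mol below that of the substituted carbon at carbon path. The substituted carbon at sulfur path is favoured over the substituted carbon at carbon path, of the paths computed.

How evenly do the two new bonds form on each path? The synchronicity at the transition state of the substituted carbon at carbon path, 0.95, is larger than that at the transition state of the substituted carbon at sulfur path, 0.87. As for the position along each path, the transition state is early in both paths. The two products can be compared in the same way: the reaction energy in electronic energy between the separate, relaxed molecules of the two sides at ωB97M-V/def2-TZVP//B3LYP-D3(BJ)/def2-SVP in the gas phase on the substituted carbon at carbon path, -47.8 kcal/mol, is higher than that on the substituted carbon at sulfur path, -51.8 kcal/mol. A second pair of barriers completes the comparison: the barrier in electronic energy above the separated molecules at B3LYP-D3(BJ)/def2-SVP in the gas phase on the substituted carbon at carbon path, 9.6 kcal/mol, is higher than that on the substituted carbon at sulfur path, 6.0 kcal/mol.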